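`COC(=O)[C:2]1=[C:6](C)[CH2:4][S@@:9](=O)[O:3][CH2:7]1`

Lay the two rings side by side and one thing differs: the group on C2. The methoxycarbonyl member is `COC(=O)[C:2]1=[C:6](C)[CH2:4][S@@:9](=O)[O:3][CH2:7]1` and the 4-fluorophenyl member is `C[C:6]1=[C:2](c2ccc(F)cc2)[CH2:7][O:3][S@@:9](=O)[CH2:4]1`. Everything else in the ring stays as it is: the methyl group on C6, the methylene C4 on sulfur S9, the oxygen O3 on S9, and the methylene C7 on O3. The step, drawn for the methoxycarbonyl member, is `COC(=O)[C:2]1=[C:6](C)[CH2:4][S@@:9](=O)[O:3][CH2:7]1>>COC(=O)[C:2]([C:6](C)=[CH2:4])=[CH2:7].O=[S:9]=[O:3]`. In each member C4-S9 and C7-O3 break, the ring opens to a diene, and sulfur dioxide leaves. C2 sits on neither breaking bond. It stands next to C7, one end of C7-O3, while C4 is reached from C2 through C6.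

Anyone planning to make either diene has three plain questions. What does the swap do to the barrier? What happens to the bond beside the group, C7-O3? And does C4-S9, across the ring, take any notice?

For the energies, unless the sentence names something else, read every energy as electronic energy at ωB97M-V/def2-TZVP on geometries from B3LYP-D3(BJ)/def2-SVP in the gas phase and every barrier as measured from the reactant at its lowest located minimum. In the calculation, from the methoxycarbonyl member to the 4-fluorophenyl member the barrier in electronic energy above the reactant at its lowest located minimum at ωB97M-V/def2-TZVP//B3LYP-D3(BJ)/def2-SVP in the gas phase goes up by 1.9 kcal/mol, from 20.9 kcal/mol to 22.8 kcal/mol.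

Now to the two transition states, starting with the bond beside the group. C7-O3 at the transition state of the 4-fluorophenyl member, 2.00 Å, is longer than that bond at the transition state of the methoxycarbonyl member, 1.96 Å. Across the ring, C4-S9 at the transition state of the methoxycarbonyl member, 2.33 Å, is longer than that bond at the transition state of the 4-fluorophenyl member, 2.21 Å.

For the electronic side of the picture, charges are IAO charges and bond orders are Wiberg bond orders in the IAO basis, at B3LYP-D3(BJ)/def2-SVP. How evenly do the two bonds go in the methoxycarbonyl member? C4-S9 and C7-O3 are about equally far along at the transition state of the methoxycarbonyl member. As for the place on the path, the transition state is central in both members. Turning to the reacting atoms, the two members are about the same in the charge on C4, the charge on C7, the charge on O3 and the charge on S9, all at the transition state.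

Where the step ends, the reaction energy in electronic energy between the separate, relaxed molecules of the two sides at ωB97M-V/def2-TZVP//B3LYP-D3(BJ)/def2-SVP in the gas phase for the methoxycarbonyl member, 9.9 kcal/mol, and that for the 4-fluorophenyl member, 10.4 kcal/mol, are about the same. One more look at the barriers: the barrier in electronic energy above the reactant at its lowest located minimum at B3LYP-D3(BJ)/def2-SVP in the gas phase for the methoxycarbonyl member, 17.4 kcal/mol, and that for the 4-fluorophenyl member, 17.9 kcal/mol, are about the same.

Does the C4-S9 distance at the transition state go along with the barrier here?

In this pair the lower barrier in electronic energy above the reactant at its lowest located minimum at ωB97M-V/def2-TZVP//B3LYP-D3(BJ)/def2-SVP in the gas phase goes with the longer C4-S9 distance at the transition state.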